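A: The forecaster had the structures, the bonds that change, the level, the medium and the question, while every number of the calculation stayed hidden from it. The reaction in front of it was `C[O:8][CH:5]1ON[C:4](=O)[O:7]1>>C[O:8][C:4](=O)NO[CH:5]=[O:7]`.

B: What can anyone read off that drawing?

A: The reactant is a five-membered ring of C5, an oxygen, a nitrogen, C4 and O7. C4 carries a carbonyl oxygen, and C5 carries a hydrogen and the methoxy oxygen O8 besides its two ring oxygens. The product is open-chain. In it, C5 is a formyl carbon on the oxygen of the nitrogen-oxygen link, and C4 holds O8, its carbonyl oxygen and the nitrogen. C4-O8 forms, C4-O7 breaks, C5-O8 breaks, and C5-O7 rises to a double bond. The methyl group stays on O8 throughout.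

B: How did the forecaster get from that to a barrier?

A: The forecaster pictured a four-centred arrangement of C4, O7, C5 and O8. It reasoned that O8 would attack C4 with a lone pair while C4-O7 stretched. The forecaster reasoned that electrons pushed from O7 into C5 would then expel O8. An oxygen shift through such an arrangement should be geometrically awkward, with poor orbital alignment. The forecaster judged that carbonyl formation would help, and it concluded that the difficulty of the shift would still set the barrier.

B: And the look of the transition state?

A: The forecaster reasoned that three bonds changing in concert would keep the structure balanced. The four-centred geometry should force O8 to sit between C4 and C5. The forecaster guessed that the transition state would be central. It expected the forming C4-O8 and the breaking C4-O7 to have similar lengths there.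

B: Before any figure, what do the energies here refer to?

A: Unless something else is named, an energy here is an electronic energy at M06-2X/def2-TZVP on geometries from B3LYP-D3(BJ)/def2-SVP in the gas phase, and a barrier is counted from the minimum at the reactant end of the path.

B: And the climb itself?

A: The calculation gives a barrier in electronic energy above the minimum at the reactant end of the path at M06-2X/def2-TZVP//B3LYP-D3(BJ)/def2-SVP in the gas phase that comes to 59.6 kcal/mol. The blind forecast of 40.0 kcal/mol for the barrier in electronic energy above the minimum at the reactant end of the path at M06-2X/def2-TZVP//B3LYP-D3(BJ)/def2-SVP in the gas phase lies 19.6 kcal/mol under the calculated value.

B: Now the geometry. Where does the new bond stand?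

A: The calculation has C4-O8 measuring 1.34 Å at the product end of the path, and the optimised saddle point has C4-O8 measuring 1.79 Å at the transition state. The forecast of 1.92 Å for C4-O8 is 0.13 Å longer than the calculated value and counts as a hit.

B: The ring bond that opens?

A: It starts from C4-O7 measuring 1.36 Å at the reactant end of the path and reaches C4-O7 measuring 1.92 Å at the transition state. The forecast of 1.90 Å for C4-O7 is 0.02 Å shorter than the calculated value and counts as a hit.

B: What about the third bond, the one from O8 back to C5?

A: That bond goes from C5-O8 measuring 1.36 Å at the reactant end of the path to C5-O8 measuring 1.62 Å at the transition state.

B: Is there one motion that carries all of this?

A: The saddle point has a single imaginary frequency of 487i cm-1. Of the stretching of the three forming and breaking bonds in the imaginary mode, C4-O7 makes up 41%. For the third bond in that motion, of the stretching of the three forming and breaking bonds in the imaginary mode, C5-O8 makes up 32%.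

B: How do the bonds look by electron count and not by distance?

A: Charges are IAO charges and bond orders are Wiberg bond orders in the IAO basis, at B3LYP-D3(BJ)/def2-SVP. The saddle point shows a bond order of 0.45 for C4-O8 at the transition state and a bond order of 0.33 for C4-O7. Beside them stand a bond order of 0.62 for C5-O8 and a bond order of 1.36 for C5-O7.

B: And as progress toward the product?

A: C4-O8 has covered 42% of the way to its product bond order at the transition state, and C4-O7 has covered 67% of the way to its product bond order. C5-O8 has covered 41% of the way to its product bond order. At the transition state, C4-O7 is further along than C4-O8, and along the path C4-O7 changes before C4-O8.

B: What does the whole passage over the saddle look like?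

A: Along the path the bonds change in one stage. The three forming and breaking bonds have made 50% of their change in bond order on average at the transition state, with a synchronicity of 0.83 at the transition state. The blind forecast that the transition state would be central holds: the saddle point is central.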